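Which bonds change in the step `C[O:9][C:3](C)(O)[C:2](C)(C)[OH:5]>>C[O:9][C:2](C)(C)[C:3](C)(O)[OH:5]`, how high is its barrier, and what margin belongs on a further step of its class? The ring of atoms in which the bonds change runs from C2 through O5 to C3, on to O9 and back to C2: these four reacting atoms form it at the saddle point. In this step, as in every member of its class, two carbon-oxygen bonds form and two carbon-oxygen bonds break; the members are steps that start from one molecule, all from two public data sets and recomputed here. Membership goes by the changing bonds and by which of them share an atom, not by what else the molecule bears; the largest member has 9 non-hydrogen atoms.

The reactant is a single acyclic molecule of six carbons and three oxygens, built on the bonded pair C2 and C3. C3 carries a methyl group, a hydroxyl group that bears no label, and O9. O9 is the oxygen of a methoxy group. C2 carries two methyl groups and O5, a hydroxyl oxygen with one hydrogen. Neither C2 nor C3 bears a hydrogen of its own, and no atom of the drawing has a formal charge. C3 starts with two oxygens on it and C2 with one.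

The two labelled oxygens exchange their carbons. C2-O5 breaks and C3-O5 forms; C3-O9 breaks and C2-O9 forms. In the product `C[O:9][C:2](C)(C)[C:3](C)(O)[OH:5]` the new bonds are C3-O5 and C2-O9: C3 now bears a methyl group and two hydroxyl groups, and C2 bears two methyl groups and a methoxy group.

One level throughout, B3LYP-D3(BJ)/def2-SVP, geometries and harmonic frequencies included; 298.15 K, an ideal gas at 1 atm; in this class one molecule passes through the saddle point; each barrier is taken from the minimum at the reactant end of the path. Three terms lead from the electronic barrier to the free energy of activation: zero-point energy, thermal enthalpy, and minus the temperature times the entropy, each as a change. A correction of -4.4 kcal/mol leads from this step's barrier of 78.5 kcal/mol in electronic energy to 74.1 kcal/mol in free energy. A lone molecule gives up neither its translation nor much of its rotation on the way up, so the entropy term stays small: -1.3 kcal/mol. Counted over 127 of the class's steps, the correction has a median of -3.5 kcal/mol; the middle four fifths reach from -4.9 kcal/mol to -2.6 kcal/mol; the step told here lies inside that range. A margin of 1.4 kcal/mol around the electronic barrier less 3.5 kcal/mol took in at least four in five of these steps: keep it for a further step. What the median correction gives here, 75.0 kcal/mol, misses the computed 74.1 kcal/mol by 0.9 kcal/mol: inside the margin.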